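`COC(=O)[N:2]=[N+:9]=[N-:8].C1COC(C[C:4]#[CH:6])O1`

How do this azide and this alkyne become one ring, step by step along the path?

Two bonds have to be made, N2-C4 and N8-C6, and here is the reaction as drawn: `COC(=O)[N:2]=[N+:9]=[N-:8].C1COC(C[C:4]#[CH:6])O1>>COC(=O)[n:2]1[n:9][n:8][cH:6][c:4]1CC1OCCO1`. No connection between atoms has to be broken: every atom of both molecules ends up in the one product. On the left, the chain of three nitrogens runs N2, N9, N8. N2 carries a carbonyl group with a methoxy group on it, N9 in the middle has the formal plus charge, and N8 at the end of the chain has the formal minus charge. In the second molecule, C6 is the alkyne carbon that bears hydrogen, and C4 is the alkyne carbon that bears a methylene group. That methylene group leads to a five-membered ring with two oxygens, and this ring stays as it is drawn. On the right, the labels show N2 joined to C4 and N8 joined to C6. N9 still stands between N2 and N8, and C4 is still joined to C6. The carbonyl group stays on N2, and the methylene group stays on C4. The product as drawn holds a new five-membered ring of three nitrogens and two carbons.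

The step drawn here, read from left to right, is a 1,3-dipolar cycloaddition of an azide to an alkyne.

Now to the path itself, with one convention for all that comes: unless the sentence names something else, read every energy as electronic energy at B3LYP-D3(BJ)/def2-SVP in the gas phase and every barrier as measured from the complex of the two partners. For the bonds, bond orders are Wiberg bond orders in the IAO basis. The atoms to watch are N2 and C4 on one side, N8 and C6 on the other. The point at 2% of the stretch of the path in which the bonds change has an electronic energy at B3LYP-D3(BJ)/def2-SVP in the gas phase of 14.6 kcal/mol above the complex of the two partners, with 2.49 Å for N2-C4 (bond order 0.06), 2.50 Å for N8-C6 (0.07).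

Where does the transition state lie? The transition state lies at 30% of the stretch of the path in which the bonds change. How high is it? The calculation finds a 21.3 kcal/mol barrier above the complex of the two partners, in electronic energy at B3LYP-D3(BJ)/def2-SVP in the gas phase. Beside it stands a 25.6 kcal/mol barrier above the complex of the two partners, in electronic energy at ωB97M-V/def2-TZVP//B3LYP-D3(BJ)/def2-SVP in the gas phase. How far have the two forming bonds come at that transition state? The two forming bonds have made 23% of their change in bond order at the transition state, on average: by that measure (under 40% early, over 60% late) it is early; where it lies on the way, in per cent of the stretch, is another measure. The path has a single stage.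

Look once more at N2 and C4, and at N8 and C6. The point at 97% of the stretch of the path in which the bonds change has an electronic energy at B3LYP-D3(BJ)/def2-SVP in the gas phase of 45.4 kcal/mol below the complex of the two partners, with 1.51 Å for N2-C4 (bond order 1.08), 1.39 Å for N8-C6 (1.24). The point at 97% of that stretch is not the path's end: its energy stands 14.4 kcal/mol above the minimum at the product end of the path. The step has a -59.8 kcal/mol reaction energy between the minima at the two ends of the path, in electronic energy at B3LYP-D3(BJ)/def2-SVP in the gas phase.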